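Which bonds have to be made, and which broken, to get from the left side to the right side of this reaction: `C[N-:4][N+:3]#[C:6]C(F)(F)F.Clc1cccc(C[C:7]#[CH:5])c1>>C[n:4]1[n:3][c:6](C(F)(F)F)[cH:5][c:7]1Cc1cccc(Cl)c1`? As drawn, from left to right, this step is a 1,3-dipolar cycloaddition of a nitrile imine to an alkyne. Two bonds form, C6-C5 and N4-C7, and you find both by looking for what is new on the product side. Are any gone? As drawn, none breaks.

Now take the molecules one at a time. What is the one carrying fluorine? It is the nitrile imine, an open chain of C6, N3 and N4 with formal charges on its two nitrogens: N4 is negative and N3 is positive. N4 bears a methyl group, a triple bond joins N3 to C6, and C6 bears the trifluoromethyl group. And its partner? That is a terminal alkyne, with C5 and C7 sharing the triple bond. C5 bears the one hydrogen, while C7 bears a methylene group leading to a benzene ring, which has a chlorine meta to that methylene.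

What stands on the right? You see one molecule, a pyrazole, whose ring of five atoms runs N4, N3, C6, C5, C7. Which end of the alkyne meets which end of the nitrile imine? The hydrogen-bearing C5 is bonded to C6, and the methylene-bearing C7 sits beside the methylated N4. And the two triple bonds of the left side? On the right, C6-N3 and C5-C7 are bonds of that ring.

One set of geometries, optimised at B3LYP-D3(BJ)/def2-SVP, serves both levels; electronic energies in the gas phase are used throughout; each reaction energy is taken between the separate, relaxed molecules of the two sides. The reaction energy of this step is -116.3 kcal/mol at M06-2X/def2-TZVP, -119.9 kcal/mol at ωB97M-V/def2-TZVP; the shift is -3.6 kcal/mol. Within the class, over 384 counted steps, shifts run from -5.1 kcal/mol to -3.1 kcal/mol in eight cases of ten, with a median of -4.0 kcal/mol; among those counted, this step lies inside that span. For a further step of this class, the estimate of the reaction energy at ωB97M-V/def2-TZVP is the value at M06-2X/def2-TZVP less 4.0 kcal/mol, give or take 1.1 kcal/mol, as far as that span reaches from the median; the margin is on the shift between the two levels alone, not on how accurate either level is. For this step the rule yields -116.3 kcal/mol less 4.0 kcal/mol, that is -120.3 kcal/mol, against -119.9 kcal/mol at ωB97M-V/def2-TZVP, a gap of 0.4 kcal/mol, inside the margin.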